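On seeing `[C@H:3]1(N2CCOC2=O)[C@@H:7](C(C)(Oc2c1cc(C#N)cc2)C)[O:6][C:1](C)=[O:2]>>[OH:2][C:1](=[O:6])C.CC1(C)[CH:7]=[C:3](N2C(=O)OCC2)c2cc(ccc2O1)C#N`, the forecaster pictured a cyclic transition state in which the carbonyl oxygen O2 would reach across to H3 on C3.

The reaction is a loss of acetic acid from an acetate.

As drawn, C3 carries H3 and a ring nitrogen, C7 carries O6 of the acetate group, and C3 and C7 are bonded to each other. In the products O2-H3 is a new bond, O6-C7 and C3-H3 are lost, C1-O2 drops to a single bond, and C1-O6 and C7-C3 turn into double bonds.

The forecaster expected the breaking carbon-oxygen bond to stretch well ahead of the proton transfer, with ion-pair character, a partly cationic C7 and an incipient carboxylate. The forecaster argued that the cationic character at secondary C7 would be only modestly stabilised, since the ring oxygen on the neighbouring carbon would withdraw inductively. It reasoned that the barrier would therefore stay near that of a simple secondary acetate. The forecaster thought H3 relatively acidic as a benzylic hydrogen next to the amide-type nitrogen on an aryl ring made electron-poor by the cyano group. It expected conjugation of the forming double bond with the ring and the nitrogen to lower the barrier. Entropy should help only slightly, since the cyclic transition state would be tight. The forecaster expected C3-H3 to be moderately extended, because the acidic hydrogen would transfer late, after ionisation had begun.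

How high is the step, and how long are the two breaking bonds at the transition state?

Both energies and geometries were produced by OrbMol v2, which is a neural network potential. The potential approximates ωB97M-V in def2-TZVPD. The electronic energies were corrected by a small network trained on like steps at the potential's target DFT level.

Counting starts at the minimum on the reactant side, with gas-phase free energy (low modes after Grimme, 298 K, 1 atm).

For the step as drawn the calculation arrives at a 32.7 kcal/mol barrier. The path began from a single starting conformer.

The blind forecast of 41.0 kcal/mol for the barrier lies 8.3 kcal/mol over the calculated value.

The two sides of the step differ by a -6.6 kcal/mol reaction energy, from one end of the path to the other, with the products still together as one complex.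

The forming bond shows an O2-H3 length of 1.21 Å at the saddle point, set beside O2-H3 of length 0.98 Å in the path's last minimum.

Wiberg bond orders were computed with GFN2-xTB.

The three bonds drawn as forming or breaking carry an O2-H3 bond order of 0.45 at the saddle point, an O6-C7 bond order of 0.41 and a C3-H3 bond order of 0.36. The acetate carbon and the ring bond between C3 and C7 carry a C1-O2 bond order of 1.40, a C1-O6 bond order of 1.48 and a C7-C3 bond order of 1.26.

Among the breaking bonds, the optimised structures show an O6-C7 distance of 1.45 Å at the start of the path and an O6-C7 distance of 1.89 Å in the transition state.

The forecast of 2.15 Å for O6-C7 is 0.26 Å longer than the calculated value.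

The other breaking bond has C3-H3 measuring 1.09 Å at the path's start and a C3-H3 distance of 1.39 Å at the transition state.

The forecast of 1.30 Å for C3-H3 is 0.09 Å shorter than the calculated value. Not drawn is a hydrogen bond at the end, from the former H3 to a bridging oxygen. Thermal terms stem from the potential without the correction.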